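Which groups sit on or next to the reacting atoms of this step, `CC(=O)[N-:1]/[N+:2](C)=[N:9]/C1CC1.C[CH:7]=[CH2:4]>>CC(=O)[N:1]1[N:2](C)[N:9](C2CC2)[CH2:4][C@@H:7]1C`?

As drawn, from left to right, this step is a 1,3-dipolar cycloaddition of an azimine to an alkene.

What does the first molecule carry? It is a chain of three nitrogens, N1, N2 and N9. N1, at one end, carries an acetyl group and the negative formal charge. N2, the middle atom, carries a methyl group and the positive formal charge, and it is double-bonded to N9. N9, at the other end, carries a cyclopropyl group.

And the second molecule? It is propene, with a double bond between C4 and C7. C4 is the methylene end, and C7 carries a methyl group and one hydrogen.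

Which bonds change? Two bonds form: N9-C4 joins the cyclopropyl-bearing nitrogen to the methylene end, and N1-C7 joins the acetyl-bearing nitrogen to the methyl-bearing carbon. N9-N2 drops to a single bond, and C4-C7 drops to a single bond.

What is new in the product? `CC(=O)[N:1]1[C@@H:7](C)[CH2:4][N:9](C2CC2)[N:2]1C` has a five-membered ring of N1, N2, N9, C4 and C7, and it has no formal charge. C7 is now a stereocentre, bearing N1, C4, its methyl group and one hydrogen.

In this class two molecules meet at the saddle point; its barriers here are measured from the separated molecules, at B3LYP-D3(BJ)/def2-SVP, gas phase, on that level's own geometries and harmonic frequencies. The transition state computed for this step is the endo one.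

No vibration is ever at rest; what all of them keep at absolute zero is the zero-point energy, and its change enters the barrier.

+1.9 kcal/mol: that is the correction of this step, whose barrier is 7.6 kcal/mol in electronic energy and 9.5 kcal/mol with zero-point energy.

Four in five of 198 counted steps of the class show a correction from +1.2 kcal/mol to +2.0 kcal/mol, median +1.6 kcal/mol; this step's correction lies inside that range.

On a further step of the class add 1.6 kcal/mol to the electronic barrier and keep a margin of 0.4 kcal/mol: that held in at least four of five counted steps.

This step's own sum, 9.2 kcal/mol, misses the computed 9.5 kcal/mol by 0.3 kcal/mol: inside the margin.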